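Student: In `N=[C:1](N)[NH2:9].C=[CH:4]C>>[H]/N=[C:1](\N)[C:4](=C)C.[NH3:9]`, which atom is most negative at the transition state of the three places along the path: the central carbon of the alkene, or another atom of the four-membered ring?

Tutor: Start from the drawing. One molecule is a three-carbon alkene with a methyl group, the other a carbon bonded to an imine nitrogen and two amino groups. C4-C1 forms and H4-N9 forms, while C4-H4 breaks and C1-N9 breaks, which releases ammonia. To fix the names, partner A is `C=[CH:4]C`, which bears C4 and H4, and partner B is `N=[C:1](N)[NH2:9]`, which bears C1 and N9. In the calculation at either end of the path the molecules lie side by side in one complex.

Reactant end of the path, transition state, product end: in that order, the named atoms' IAO charges, at B3LYP-D3(BJ)/def2-SVP, in e: C4 -0.11, -0.28, 0.02; H4 0.14, 0.29, 0.22; N9 -0.52, -0.37, -0.71; C1 0.36, 0.35, 0.27.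

C4 is the middle carbon of the alkene, between the methylene end and the methyl group, and N9 is the amino nitrogen that departs; at the transition state C4 is more negative than at the reactant end of the path, by 0.17 e, and than at the product end, by 0.30 e; at the transition state N9 is more positive than at the reactant end of the path, by 0.15 e, and than at the product end, by 0.34 e. H4 is the hydrogen on that middle carbon, and on the way to the transition state H4 and N9 have become more positive by 0.15 e and 0.15 e: the two largest such shifts among the named atoms. For the molecule with the three nitrogens, taken whole, partner B as a whole bears a net charge of +0.18 e at the transition state: it has given up that much negative charge to the other partner.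

Again reactant end, transition state, product end of the path: the Wiberg orders (IAO basis, at B3LYP-D3(BJ)/def2-SVP) of the bonds that change: C4-C1 0.00, 0.30, 1.00; H4-N9 0.01, 0.68, 0.95; C4-H4 0.93, 0.16, 0.00; C1-N9 1.11, 0.83, 0.00.

C4-H4 is the vinylic bond to hydrogen and C1-N9 the bond from the central carbon to the amino group; among the bonds that form or break the one furthest along at the transition state is C4-H4, which breaks, at 83% of its change in bond order; the one least far along is C1-N9, which breaks, at 25%.

The Wiberg orders of an atom's own changing bonds, summed at the reactant end of the path, then at the transition state, then at the product end: C4 (C4-C1 and C4-H4): 0.93, 0.46, 1.00, with its lowest value at the transition state; N9 (H4-N9 and C1-N9): 1.12, 1.51, 0.95, with its highest value at the transition state; H4 (H4-N9 and C4-H4): 0.94, 0.84, 0.95, with its lowest value at the transition state.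

Of every 100 named atoms, in the steps computed for this set as this one was, that have two or more changing bonds and are more negative at the transition state than at either end of the path, the sum of these bonds' orders is lowest at the transition state, by 0.10 or more against both ends, in 95, neither lowest nor highest by that much in 5, and highest in 0; C4 is one of the 95 with the lowest sum at the transition state.

For this ring of four reacting atoms, C4, H4, N9 and C1, the calculation gives a barrier of 79.6 kcal/mol in electronic energy above the separated molecules at ωB97M-V/def2-TZVP//B3LYP-D3(BJ)/def2-SVP in the gas phase.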